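`CO[C:9]1=[C:6](OC)[C@H:8](C(C)C)[C:7]1=O`

Notes to self on this cyclobutenone. Start with what hangs on the reacting carbons. The alkene carbons C9 and C6 each bear a methoxy group. C7 is the carbonyl carbon, joined to C9 on one side and to C8 on the other. C8 is the one saturated ring carbon: it bears a hydrogen and an isopropyl group, is drawn as a stereocentre, and is bonded to C6 and C7. The molecule is a ring of four carbons. The reaction as drawn: `CO[C:9]1=[C:6](OC)[C@H:8](C(C)C)[C:7]1=O>>CO[C:9](/[C:6](OC)=[CH:8]/C(C)C)=[C:7]=O`

Nothing enters or leaves, with one species on each side. Count the oxygens: three on the left, three on the right, the carbonyl oxygen and two methoxy oxygens. The product is an isomer of the reactant. Now walk around the ring. On the right-hand side C7 and C8 are no longer joined, so the ring is open and the carbons run as a chain: C7, C9, C6, C8. C7-C8 breaks, and that one cut opens the ring. The rest is a relay of double bonds along the chain. C7-C9 rises to a double bond, so C7 ends up with two double bonds, one to its oxygen and one to C9: that is the ketene unit. C9-C6 drops to a single bond. C6-C8 rises to a double bond, so C8 becomes an alkene carbon, still with its hydrogen and isopropyl group, and the stereocentre of the reactant is gone. Both methoxy groups stay where they were, on C9 and C6. Bookkeeping: one bond breaks, none forms, and the other three changes are changes of order. The product is a vinylketene. How high is the saddle point between the closed ring and the open chain?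

Energies are electronic, at B3LYP-D3(BJ)/def2-SVP; the barrier is counted from the minimum at the reactant end of the path; each number in a solvent rests on single points at the gas-phase geometries and is set against the gas phase; 0.5 kcal/mol or less counts as about the same. For this ring opening the calculation finds a barrier of 27.6 kcal/mol in the gas phase. For acetonitrile, the conductor-like model raises the barrier by 1.0 kcal/mol; SMD raises it by 1.1 kcal/mol. For toluene, the conductor-like model raises the barrier by 0.6 kcal/mol; SMD raises it by 0.7 kcal/mol. Between the two solvents in the conductor-like model the barrier differs by 0.4 kcal/mol, which counts as about the same. The charges are IAO charges. The labelled atoms are C6 and C9, the alkene carbons with the methoxy groups, C7, the carbonyl carbon, and C8, the carbon with the isopropyl group; C7-C8 breaks, C7-C9 and C6-C8 each rise to a double bond, and C9-C6 drops to a single bond. Signs aside, the labelled atoms bear about as much charge at the transition state as at the reactant end of the path. In every 100 steps computed alike whose labelled atoms bear about as much charge, signs aside, at the transition state, acetonitrile in the conductor-like model lowers the barrier in 51, raises it in 16 and leaves it about the same in 33: this step belongs to the 16 with the higher barrier; in SMD acetonitrile raises this step's barrier.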